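What happens to the atoms in this step, and what margin do I keep when I carry its barrier over to a further step of its class?

Begin with the groups on the reacting atoms, in the reaction as drawn: `C[S@@:9](=[O:3])[C:5](C)(Cc1cccnc1)[CH3:8]>>C[S:9][OH:3].C[C:5](Cc1cccnc1)=[CH2:8]`. As drawn, from left to right, this step is a sulfoxide syn elimination. In the reactant, `C[S@@:9](=[O:3])[C:5](C)([CH3:8])Cc1cccnc1`, sulfur S9 is a stereocentre and bears a methyl group, the doubly bonded oxygen O3 and the carbon C5. C5 carries S9, a methyl group, a second methyl carbon labelled C8, and a methylene group that links it to a pyridine ring. One ring carbon separates the point of attachment from the ring nitrogen. H8 is one of the three hydrogens on C8.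

Now the bonds. Two bonds break, H8-C8 and C5-S9, and one forms, H8-O3. C8-C5 rises to a double bond. The sulfur-oxygen bond, drawn double in the reactant, is drawn single in the product. One molecule gives two. In `C[S:9][OH:3]`, S9 bears the methyl group and O3, and O3 now bears the former H8. In `[CH2:8]=[C:5](C)Cc1cccnc1`, the new double bond joins C5, which keeps its methyl group and the methylene group to the ring, to C8, now a terminal methylene carbon.

The two barriers are taken from the reactant at its lowest located minimum; one level serves throughout, B3LYP-D3(BJ)/def2-SVP, for geometries and harmonic frequencies too; free energies are for an ideal gas at 1 atm, 298.15 K; in this class one molecule passes through the saddle point. To the electronic barrier are added the changes in zero-point energy and thermal enthalpy and the entropy term, which is minus the temperature times the change in entropy. In free energy the barrier of this step reads 19.2 kcal/mol, in electronic energy 24.0 kcal/mol: they differ by the correction, -4.8 kcal/mol. One molecule keeps its translation and nearly all its rotation: the entropy term alone comes to -0.9 kcal/mol. The class is counted over 127 steps: their median correction is -4.1 kcal/mol, and four in five of them fall between -5.0 kcal/mol and -3.4 kcal/mol; the step told here lies inside that range. An estimate for a further step of the class: its electronic barrier with 4.1 kcal/mol taken off, give or take 0.9 kcal/mol; at least four counted steps in five bear that out. 24.0 kcal/mol less 4.1 kcal/mol leaves 19.9 kcal/mol; computed: 19.2 kcal/mol; the gap, 0.7 kcal/mol, lies inside the margin. On the same geometries the more reliable ωB97M-V/def2-TZVP gives this step an electronic barrier of 35.3 kcal/mol.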